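`CCOC(=O)c1ccc[c:8]([N+:1]#[C-:4])c1`

C8-C4 and C8-N1 are the two bonds to watch, and the drawing shows where they stand: `CCOC(=O)c1ccc[c:8]([N+:1]#[C-:4])c1>>CCOC(=O)c1ccc[c:8]([C:4]#[N:1])c1`. As drawn, from left to right, this step is a rearrangement of an isocyanide to a nitrile.

C8-C4 forms. C8-N1 breaks. Both bonds share one atom, C8, a carbon of the benzene ring. One bond forms and one bond breaks, and nothing comes in or leaves, so reactant and product are made of the same atoms.

On the left, C8 carries an isocyano group. N1 is the atom bound to the ring, and C4 is the terminal atom of the group. The drawing puts a formal plus charge on N1 and a formal minus charge on C4, with a triple bond between these two atoms. On the right, the same two atoms stand the other way round. C4 is bound to the ring, N1 is the terminal atom, and the group is a cyano group with no formal charges. The triple bond between N1 and C4 is drawn on both sides, so what changes is which end of this two-atom group holds on to the ring.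

Now for what stands around the reacting atoms. C4 and N1 carry no hydrogen and no other group in either structure. C8 has two ring carbons as neighbours, and each of these bears a hydrogen. One ring carbon lies between C8 and the carbon that bears the ethyl ester group, so the ester stands meta to the reacting group. The remaining ring positions carry hydrogen. The benzene ring is a six-membered ring of carbon atoms, and it is drawn the same on both sides of the arrow. The ester group and its ethyl chain are drawn the same as well.

A path leads from the isocyanide over a saddle point down to the nitrile. Where along that path does the saddle point of this step stand?

Energies are electronic, at B3LYP-D3(BJ)/def2-SVP in the gas phase, counted from the minimum at the reactant end of the path; how far a bond has come means the share made of its change in Wiberg bond order between the path's two ends. 42.2 kcal/mol is the barrier, -19.2 kcal/mol the reaction energy. At the saddle point C8-C4 measures 1.64 Å (bond order 0.68) and C8-N1 measures 1.78 Å (bond order 0.45). At the saddle point the two forming and breaking bonds have come 60% of their way on the mean; its class, 195 steps computed alike, has a median of 61%, with eight of ten from 53% to 62%: this step lies inside that span. Taken class by class, 87 classes computed alike: the classes' saddle points lie at a median of 27% in the third with the most downhill median reaction energies (-107.9 kcal/mol to -31.5 kcal/mol), 39% in the middle third, 51% in the third at the uphill end (-9.5 kcal/mol to +39.7 kcal/mol); this step's class, at -19.3 kcal/mol, belongs to the middle third; for related steps textbooks know this direction, the more downhill the earlier the saddle point, as the Hammond postulate. On a next step of this step's class allow for 8 points to either side of the class's median: eight of ten or more of its steps lie within that.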